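Question: for the step `CC(=O)N(C)c1cccc[c:6]1[N+:4]#[C-:2]>>CC(=O)N(C)c1cccc[c:6]1[C:2]#[N:4]`, which bonds change, and where does its barrier stand among the steps of its class?

C6-C2 has to be made and C6-N4 has to be broken. As drawn, from left to right, this step is a rearrangement of an isocyanide to a nitrile.

The reactant is built on a benzene ring of six carbon atoms. Two neighbouring ring positions carry substituents, and the other four positions each carry a hydrogen atom. One substituent is a tertiary amide group: its nitrogen is bonded to the ring, to a methyl group and to an acetyl group. The other substituent is the isocyano group, and it stands on C6, the ring carbon next to the one that bears the amide nitrogen. Within that group N4 is the atom bonded to C6, and it carries a formal positive charge. C2 stands at the open end, bonded to N4 alone through a triple bond, and it carries a formal negative charge. The molecule as a whole is neutral. The three reacting atoms form a chain, with C6 at one end, N4 in the middle and C2 at the other end. The amide group stands outside this chain, and its bonds are drawn alike on both sides of the reaction. Reactant and product are isomers, made of the same atoms. What is new in the product is the cyano group on C6: C6 bears C2 through the new bond C6-C2, C2 bears N4 through a triple bond, N4 is the open end of the group, and both atoms are drawn uncharged.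

On geometries from B3LYP-D3(BJ)/def2-SVP throughout: electronic energies in the gas phase, with barriers from the reactant at its lowest located minimum. This step's barrier is 40.7 kcal/mol at B3LYP/def2-SVP and 41.1 kcal/mol at B3LYP-D3(BJ)/def2-SVP: it moves by +0.4 kcal/mol. Of its class 192 steps are computed alike: for them that move has a median of +0.2 kcal/mol, and eight of ten lie between -0.1 kcal/mol and +0.4 kcal/mol: this step lies at the upper edge of that span. Between B3LYP/def2-SVP and B3LYP-D3(BJ)/def2-SVP the class's median move is small, +0.2 kcal/mol: on a next step of this class computed alike it is the allowance that counts: 0.3 kcal/mol around the barrier at B3LYP/def2-SVP with the median added, as in eight of ten or more of these steps. For this step too the sum came within the allowance: 40.9 kcal/mol, 0.2 kcal/mol from its barrier at B3LYP-D3(BJ)/def2-SVP.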